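What has to be made and broken, bond by bond, in `c1cccc(c1)[C@@]1(c2c(C(=O)N1Cc1ccccc1)cccc2)OCCOC([CH:6]=[CH2:2])=O.C1CCC[CH:7]C1>>[CH2:2]([CH:6]C(=O)OCCO[C@@]1(N(Cc2ccccc2)C(=O)c2c1cccc2)c1ccccc1)[CH:7]1CCCCC1`? One bond forms, C2-C7, and no bond breaks. C2-C6 becomes a single bond. As drawn, the step is an attack of a carbon radical at the unsubstituted end of an alkene that bears a carbonyl group.

Now the neighbours of the reacting atoms. C2 carries two hydrogens and, besides C6, nothing else. C6 carries one hydrogen and the carbonyl carbon of the ester group. C7 is the ring carbon of the cyclohexyl radical that bears one hydrogen and the unpaired electron, and its two ring neighbours are methylene carbons. A two-carbon chain behind the ester oxygen joins the ester group to a five-membered ring with a phenyl and a benzyl group.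

What has to be known next? How close does C7 stand to C2 in the transition structure, and how has the length of the double bond changed there? The optimised structure has C2-C7 measuring 2.32 Å at the saddle, set beside C2-C7 of length 1.55 Å at the product end of the path. For C2-C6, the calculation finds C2-C6 of length 1.32 Å at the path's start, a C2-C6 distance of 1.35 Å at the saddle point and a C2-C6 distance of 1.48 Å at the path's product end.

That leaves the energy: what is the barrier, and what separates the two sides of the step? For these, barriers start from the two partners' complex, as gas-phase free energy (low modes treated after Grimme, 298 K, 1 atm). Both energies and geometries rest on OrbMol v2, which is a neural network potential. The step has a barrier of 5.3 kcal/mol. Its balance comes out as a -21.9 kcal/mol reaction energy between the path's two minima. The barrier counts from one conformer and arrangement of the partners, and a lower one is not ruled out. The potential imitates ωB97M-V/def2-TZVPD.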